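Look at what sits on the reacting atoms in `Br[C:3]#[N+:9][O-:1].Clc1ccc([CH:2]=[CH2:6])cc1>>Clc1ccc([C@@H:2]2[C:3](Br)=[N:9][O:1][CH2:6]2)cc1`. The step drawn here, read from left to right, is a 1,3-dipolar cycloaddition of a nitrile oxide to an alkene.

Start on the left, with the nitrile oxide. It has three atoms in a row, C3, N9 and O1, and a bromine on the carbon end. What does C3 carry? The bromine and a triple bond to N9, and nothing more. N9 bears a formal positive charge and O1 a formal negative charge, and O1 is bonded to N9 alone. The two ends of this unit are therefore C3, with its bromine, and O1, with no further group.

Now turn to the alkene. Its double bond runs between C2 and C6. What sits on each of these carbons? C2 carries one hydrogen and a benzene ring, and that ring has a chlorine at the position opposite the alkene. C6 is a methylene end, with two hydrogens and no other group.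

Which atom meets which? The labels tell you: C3 meets C2, and O1 meets C6. Two bonds form, C3-C2 and O1-C6. C2-C6 drops to a single bond, and the triple bond C3-N9 is a double bond on the right of the arrow.

What is new in the product? It has a five-membered ring of C2, C3, N9, O1 and C6, with no formal charges. C3 bears the bromine in that ring, and C2, which bears the chlorinated benzene ring and one hydrogen, is a stereocentre.

Gas phase, electronic energies, barriers from the separated molecules; the geometries come from B3LYP-D3(BJ)/def2-SVP. From M06-2X/def2-TZVP to ωB97M-V/def2-TZVP this step's barrier goes from 13.1 kcal/mol to 9.6 kcal/mol: by -3.5 kcal/mol. That move has a median of -3.1 kcal/mol in its class (1,455 steps computed alike) and runs from -3.7 kcal/mol to -2.2 kcal/mol in eight of ten: this step lies inside that span. In eight of ten or more of these steps the class's median, added to the barrier at M06-2X/def2-TZVP, gave the barrier at ωB97M-V/def2-TZVP to within 0.9 kcal/mol: on a next step of the class computed alike allow for that much. For this step the sum is 10.0 kcal/mol and the barrier at ωB97M-V/def2-TZVP 9.6 kcal/mol: 0.4 kcal/mol apart, within the allowance; with nothing added the two barriers lie 3.5 kcal/mol apart; this step is itself among the 1,455 steps counted.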